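`[H]/N=[C:5]([C:6](N)=O)/[C:1](C)=[N:8]/[H]`

Let us draw the ring in which the bonds change: C6, N8, C1 and C5, the four reacting atoms that close up at the saddle point. The whole step, with labels, is `[H]/N=[C:5]([C:6](N)=O)/[C:1](C)=[N:8]/[H]>>C[C:1]([NH:8][C:6](N)=O)=[C:5]=N`.

In the reactant `[H]/N=[C:5]([C:6](N)=O)/[C:1](C)=[N:8]/[H]`, C5 is an imine carbon that carries the carbamoyl carbon C6 and is joined to C1. C1 is itself an imine carbon, with a methyl group and the nitrogen N8. In the product `C[C:1]([NH:8][C:6](N)=O)=[C:5]=N`, the carbamoyl group sits on N8. So we read off the changes one at a time. C6-N8 forms. C6-C5 breaks. C5-C1 rises to a double bond, and C1-N8 drops to a single bond. The carbamoyl group walks from carbon to nitrogen across the C5-C1 link, and C5 is left with two double bonds, one to C1 and one to its own nitrogen.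

The geometries, meaning the saddle point and the minima on both sides of it, were optimised at B3LYP-D3(BJ)/def2-SVP in the gas phase; every other level we look at is a single point on those structures.

What do we want to know? How high is the climb to this four-atom ring? How does the number differ when we take the dispersion term out? And what does the change to the other level do to it?

Before any energy goes on the board, our convention: energies are given in electronic energy at B3LYP-D3(BJ)/def2-SVP in the gas phase, unless something else is named, and a barrier is counted from the minimum at the reactant end of the path.

We take the shifts to begin with. For the dispersion term, at B3LYP-D3(BJ)/def2-SVP, in electronic energy, the D3(BJ) dispersion term moves the barrier, counted from the minimum at the reactant end of the path, by 0.5 kcal/mol, which counts as about the same. Then the other level: going from B3LYP-D3(BJ)/def2-SVP to M06-2X/def2-TZVP//B3LYP-D3(BJ)/def2-SVP, in electronic energy in the gas phase, moves the barrier, counted from the minimum at the reactant end of the path, by 0.2 kcal/mol, which counts as about the same.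

Now the barriers themselves: with the saddle point and the minima on both sides kept as optimised at B3LYP-D3(BJ)/def2-SVP, the barrier in electronic energy above the minimum at the reactant end of the path in the gas phase comes to 69.2 kcal/mol at B3LYP-D3(BJ)/def2-SVP, 68.6 kcal/mol at B3LYP/def2-SVP and 69.0 kcal/mol at M06-2X/def2-TZVP.

That leaves the two ends of the path, reactant minimum against product minimum. At the geometry's own level we write down a reaction energy in electronic energy between the minima at the two ends of the path at B3LYP-D3(BJ)/def2-SVP in the gas phase that comes to 14.8 kcal/mol. With the dispersion term left out, the calculation gives a reaction energy in electronic energy between the minima at the two ends of the path at B3LYP/def2-SVP//B3LYP-D3(BJ)/def2-SVP in the gas phase that comes to 14.0 kcal/mol. And the third entry on the board is a reaction energy in electronic energy between the minima at the two ends of the path at M06-2X/def2-TZVP//B3LYP-D3(BJ)/def2-SVP in the gas phase that comes to 11.7 kcal/mol.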